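Here is my step: `CCOC(=O)/[C:7](C)=[S+:9]/[O-:3].FC(F)(F)[C:5]#[CH:2]>>CCOC(=O)[C@:7]1(C)[S:9][O:3][C:5](C(F)(F)F)=[CH:2]1`. Two bonds must form, C7-C2 and O3-C5. As drawn, no bond breaks outright. C7-S9 drops to a single bond. C2-C5 goes from a triple to a double bond. As drawn, from left to right, this step is a 1,3-dipolar cycloaddition of a sulfine (a thiocarbonyl oxide) to an alkyne. This sulfine has two forms, and this step starts from the one with the larger group on carbon across from the oxygen; its barrier and reaction energy count from that form alone. I fix the names now: partner A is `CCOC(=O)/[C:7](C)=[S+:9]/[O-:3]`, which bears O3, C7 and S9, and partner B is `[CH:2]#[C:5]C(F)(F)F`, which bears C2 and C5.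

Next I look at what sits on the reacting atoms. C7 carries the ester group and a methyl group. S9 stands between C7 and O3, with the formal plus charge on S9 and the formal minus charge on O3. C5 carries the trifluoromethyl group, and C2 carries only hydrogen. The product has a ring of five atoms: C7, S9, O3, C5 and C2.

Three questions are open. Which pairing of frontier orbitals has the narrower gap? What does the saddle point look like? How high is it?

I take the orbitals first. The gap from the HOMO of partner A to the LUMO of partner B at B3LYP-D3(BJ)/def2-SVP, 6.8 eV, is larger than the gap from the HOMO of partner B to the LUMO of partner A at B3LYP-D3(BJ)/def2-SVP, 6.0 eV. That settles the pairing, and I move to the geometry. How long are the new bonds at the saddle point? The optimised structure has lengths of 2.22 Å for C7-C2 and 2.11 Å for O3-C5 at the transition state. The path finishes with a C7-C2 distance of 1.51 Å at the product end of the path and an O3-C5 distance of 1.35 Å.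

Distances alone leave me short of a measure of progress, so I turn to bond orders. The bond orders are of Wiberg's kind, in the IAO basis, at B3LYP-D3(BJ)/def2-SVP. How far has each new bond come? In the calculation, the bond order of C7-C2 at the transition state, 0.33, and that of O3-C5, 0.31, are about the same. On average the two forming bonds stand at 31% of their change in bond order at the transition state. The old bonds of the ring show a bond order of 1.29 for C7-S9, a bond order of 2.48 for C2-C5 and a bond order of 1.17 for S9-O3. Where on the path am I, then? This is an early transition state, and the path runs in one stage.

Now the energy. Unless the sentence names something else, read every energy as electronic energy at ωB97M-V/def2-TZVP on geometries from B3LYP-D3(BJ)/def2-SVP in the gas phase and every barrier as measured from the complex of the two partners. How high is the climb? The calculation gives a barrier that comes to 26.9 kcal/mol in electronic energy above the complex of the two partners at ωB97M-V/def2-TZVP//B3LYP-D3(BJ)/def2-SVP in the gas phase. What does it cost to bend each partner into shape? Computed, the electronic distortion energy of partner A at B3LYP-D3(BJ)/def2-SVP in the gas phase, 15.8 kcal/mol, is larger than that of partner B, 9.7 kcal/mol. Against that cost stands an electronic interaction energy of -12.2 kcal/mol between the two distorted partners at the transition state at B3LYP-D3(BJ)/def2-SVP in the gas phase. One question remains: where does the step end? The path closes with a reaction energy of -48.7 kcal/mol in electronic energy between the minima at the two ends of the path at ωB97M-V/def2-TZVP//B3LYP-D3(BJ)/def2-SVP in the gas phase.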